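`[BH3-:5][NH3+:3].CCC/[CH:7]=[N:1]/C`

Two new bonds must form in this step, H3-N1 and H5-C7, and two must break, H3-N3 and B5-H5. Where do the two moving hydrogens start? Look at `[BH3-:5][NH3+:3]`: H5 sits on boron B5 and H3 on nitrogen N3. Where do they end? Look at `CCC/[CH:7]=[N:1]/C`: H5 goes to carbon C7 and H3 to nitrogen N1. C7-N1 drops to a single bond. The products are `BN` and `CCCCNC`.

You have one saddle point for this step, and it was optimised, along with the minima on both sides, at B3LYP-D3(BJ)/def2-SVP. Every other level you meet here is a single point on those geometries. So what is open? How high is the barrier at the geometry's own level, what does each other level give, and how far does each number stand from the geometry's own?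

For the energies, the level is B3LYP-D3(BJ)/def2-SVP in the gas phase and the energies are given in electronic energy, unless something else is named; a barrier is counted from the separated molecules. The calculation gives this step a barrier of 5.3 kcal/mol in electronic energy above the separated molecules at B3LYP-D3(BJ)/def2-SVP in the gas phase. Now take the dispersion term away, and you find a barrier of 11.4 kcal/mol in electronic energy above the separated molecules at B3LYP/def2-SVP//B3LYP-D3(BJ)/def2-SVP in the gas phase. Keep the term and change the basis set, and you have a barrier of 9.0 kcal/mol in electronic energy above the separated molecules at B3LYP-D3(BJ)/def2-TZVP//B3LYP-D3(BJ)/def2-SVP in the gas phase. What about a second functional, with two basis sets? It gives a barrier of 9.1 kcal/mol in electronic energy above the separated molecules at M06-2X/6-31G(d)//B3LYP-D3(BJ)/def2-SVP in the gas phase. Its other basis set gives a barrier of 9.2 kcal/mol in electronic energy above the separated molecules at M06-2X/6-311+G(d,p)//B3LYP-D3(BJ)/def2-SVP in the gas phase. A third functional ends the list, with a barrier of 10.3 kcal/mol in electronic energy above the separated molecules at ωB97X-D/def2-TZVP//B3LYP-D3(BJ)/def2-SVP in the gas phase.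

Now the whole reaction. Begin from a -26.3 kcal/mol reaction energy in electronic energy between the separate, relaxed molecules of the two sides at B3LYP-D3(BJ)/def2-SVP in the gas phase. Next in line are a -26.5 kcal/mol reaction energy in electronic energy between the separate, relaxed molecules of the two sides at B3LYP/def2-SVP//B3LYP-D3(BJ)/def2-SVP in the gas phase and a -25.9 kcal/mol reaction energy in electronic energy between the separate, relaxed molecules of the two sides at B3LYP-D3(BJ)/def2-TZVP//B3LYP-D3(BJ)/def2-SVP in the gas phase. The second functional brings a -26.3 kcal/mol reaction energy in electronic energy between the separate, relaxed molecules of the two sides at M06-2X/6-31G(d)//B3LYP-D3(BJ)/def2-SVP in the gas phase and a -28.7 kcal/mol reaction energy in electronic energy between the separate, relaxed molecules of the two sides at M06-2X/6-311+G(d,p)//B3LYP-D3(BJ)/def2-SVP in the gas phase. The third has a -28.0 kcal/mol reaction energy in electronic energy between the separate, relaxed molecules of the two sides at ωB97X-D/def2-TZVP//B3LYP-D3(BJ)/def2-SVP in the gas phase.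

How far does each barrier stand from the geometry's own level? Begin with the dispersion term: at B3LYP-D3(BJ)/def2-SVP, in electronic energy, the D3(BJ) dispersion term lowers the barrier, counted from the separated molecules, by 6.1 kcal/mol. Then comes the change of basis set: set against B3LYP-D3(BJ)/def2-SVP, B3LYP-D3(BJ)/def2-TZVP//B3LYP-D3(BJ)/def2-SVP raises the barrier, counted from the separated molecules, by 3.6 kcal/mol, both in electronic energy in the gas phase. For the second functional, set against B3LYP-D3(BJ)/def2-SVP, M06-2X/6-31G(d)//B3LYP-D3(BJ)/def2-SVP raises the barrier, counted from the separated molecules, by 3.8 kcal/mol, both in electronic energy in the gas phase. With its other basis set, set against B3LYP-D3(BJ)/def2-SVP, M06-2X/6-311+G(d,p)//B3LYP-D3(BJ)/def2-SVP raises the barrier, counted from the separated molecules, by 3.8 kcal/mol, both in electronic energy in the gas phase. Finally, for the third functional, set against B3LYP-D3(BJ)/def2-SVP, ωB97X-D/def2-TZVP//B3LYP-D3(BJ)/def2-SVP raises the barrier, counted from the separated molecules, by 4.9 kcal/mol, both in electronic energy in the gas phase.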